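`C[C:7](O)=[O:2].N[CH:5]=[CH2:4]`

C7-C4, O2-C5, C5-C4 and C7-O2 are the four bonds at stake in `C[C:7](O)=[O:2].N[CH:5]=[CH2:4]>>C[C@@:7]1(O)[O:2][C@H:5](N)[CH2:4]1`. In this step, as in every member of its class, a carbon-carbon bond forms, a carbon-oxygen bond forms, a carbon-carbon double bond becomes a single bond and a carbon-oxygen double bond becomes a single bond; the members are steps that start from two molecules, all from a public data set and recomputed here. For the class it counts which bonds change and which of them share an atom, nothing else in the molecules; no member has more than 10 non-hydrogen atoms.

What are the two molecules? One is acetic acid and the other is aminoethene.

Which atoms of acetic acid take part? C7 is the carboxyl carbon. Beside its double bond to O2, it carries a methyl group and a hydroxyl group.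

Which atoms of aminoethene take part? Its carbon-carbon double bond joins C5 and C4. C5 carries the amino group and one hydrogen, and C4 is the methylene end, with two hydrogens.

How do the two molecules join? C7-C4 forms between the carboxyl carbon and the methylene end. O2-C5 forms between the oxygen and the carbon that bears the amino group. C7-O2 drops to a single bond, and C5-C4 drops to a single bond.

What shape does this meeting take? At the transition state, C7, O2, C5 and C4 form a ring.

What is new in the product? A ring closes through C7, O2, C5 and C4, with O2 now bound to two carbons. C7 and C5 are drawn as stereocentres.

The two barriers are taken from the separated molecules; one level serves throughout, B3LYP-D3(BJ)/def2-SVP in the gas phase, for geometries and harmonic frequencies too; in this class two molecules meet at the saddle point. The energy that vibrations keep at absolute zero, the zero-point energy, differs between starting point and saddle point: that difference is added to the electronic barrier. The electronic barrier of this step, 39.2 kcal/mol, becomes 40.5 kcal/mol with zero-point energy: the correction amounts to +1.3 kcal/mol. 181 steps counted for the class: a median correction of +1.0 kcal/mol, four in five between +0.1 kcal/mol and +2.0 kcal/mol; this step's correction lies inside that range. On a further step of the class add 1.0 kcal/mol to the electronic barrier and keep a margin of 1.0 kcal/mol: that held in at least four of five counted steps. Here: 39.2 kcal/mol plus 1.0 kcal/mol makes 40.2 kcal/mol, against 40.5 kcal/mol computed: 0.3 kcal/mol apart, inside the margin.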